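Take this step, `CC(=O)[C@H:4]([CH2:2]c1ccccc1)[O:6][CH:3]=[O:1]>>CC(=O)/[CH:4]=[CH:2]/c1ccccc1.[O:6]=[CH:3][OH:1]`, and begin with the bonds that have to be made and broken. H2-O1 forms, H2-C2 breaks and C4-O6 breaks. What else can you read off the drawing? C2-C4 rises to a double bond, O6-C3 rises to a double bond, and C3-O1 drops to a single bond. As drawn, from left to right, this step is an ester pyrolysis (syn elimination of an acid from a carboxylic or carbonic ester). At the transition state, the reacting atoms form a ring of six atoms, and H2 passes from C2 to O1 inside that ring.

Now ask yourself two things. How high is this saddle point? And when somebody tells you "the barrier", which number do they mean? One saddle point can carry several correct numbers, so let us go through them in order. Our convention comes here: barriers are counted from the reactant at its lowest located minimum; unless something else is named they are given in electronic energy, in the gas phase, at ωB97M-V/def2-TZVP//B3LYP-D3(BJ)/def2-SVP.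

Start with the bare electronic energy, where the calculation gives a barrier of 51.3 kcal/mol in electronic energy above the reactant at its lowest located minimum at ωB97M-V/def2-TZVP//B3LYP-D3(BJ)/def2-SVP in the gas phase. Bring in the vibrations and you reach a barrier of 46.8 kcal/mol in electronic energy with zero-point energy above the reactant at its lowest located minimum at ωB97M-V/def2-TZVP//B3LYP-D3(BJ)/def2-SVP in the gas phase. What about enthalpy? There you have a barrier of 46.9 kcal/mol in enthalpy above the reactant at its lowest located minimum at ωB97M-V/def2-TZVP//B3LYP-D3(BJ)/def2-SVP in the gas phase. Next comes a barrier of 47.5 kcal/mol in free energy (harmonic, 1 atm) above the reactant at its lowest located minimum at ωB97M-V/def2-TZVP//B3LYP-D3(BJ)/def2-SVP in the gas phase.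

The treatment of low modes after Grimme gives each vibration an entropy between that of a harmonic oscillator and that of a free rotor, closer to the rotor the softer the vibration, while zero-point energy and enthalpy stay harmonic. With that treatment you read a barrier of 47.0 kcal/mol in free energy (low modes after Grimme, 1 atm) above the reactant at its lowest located minimum at ωB97M-V/def2-TZVP//B3LYP-D3(BJ)/def2-SVP in the gas phase.

Does the standard state change anything? With the harmonic treatment, the other standard state brings a barrier of 47.5 kcal/mol in free energy (harmonic, 1 M) above the reactant at its lowest located minimum at ωB97M-V/def2-TZVP//B3LYP-D3(BJ)/def2-SVP in the gas phase. With low modes after Grimme, you find a barrier of 47.0 kcal/mol in free energy (low modes after Grimme, 1 M) above the reactant at its lowest located minimum at ωB97M-V/def2-TZVP//B3LYP-D3(BJ)/def2-SVP in the gas phase.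

Now keep the geometries and change the level of theory. Side by side, the barrier in electronic energy above the reactant at its lowest located minimum in the gas phase, always with the saddle point and the minima on both sides as optimised at B3LYP-D3(BJ)/def2-SVP, comes to 45.3 kcal/mol at B3LYP-D3(BJ)/def2-SVP, 47.2 kcal/mol at B3LYP/6-31G(d), 53.4 kcal/mol at M06-2X/def2-TZVP, 51.1 kcal/mol at ωB97X-D/def2-TZVP and 51.3 kcal/mol at ωB97M-V/def2-TZVP. How far does each one move from the level of the geometries? Taking them one at a time, in electronic energy in the gas phase, the change from B3LYP-D3(BJ)/def2-SVP to B3LYP/6-31G(d)//B3LYP-D3(BJ)/def2-SVP raises the barrier, counted from the reactant at its lowest located minimum, by 1.9 kcal/mol. Next, in electronic energy in the gas phase, the change from B3LYP-D3(BJ)/def2-SVP to M06-2X/def2-TZVP//B3LYP-D3(BJ)/def2-SVP raises the barrier, counted from the reactant at its lowest located minimum, by 8.1 kcal/mol. Then, in electronic energy in the gas phase, the change from B3LYP-D3(BJ)/def2-SVP to ωB97X-D/def2-TZVP//B3LYP-D3(BJ)/def2-SVP raises the barrier, counted from the reactant at its lowest located minimum, by 5.8 kcal/mol.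

What happens once a continuum surrounds the molecule? For one solvent, going from the gas phase to a conductor-like polarizable continuum model of acetonitrile at B3LYP-D3(BJ)/def2-SVP, in electronic energy, moves the barrier, counted from the reactant at its lowest located minimum, by 0.3 kcal/mol, which counts as about the same. With its second model, going from the gas phase to the SMD (solvation model based on density) continuum model of acetonitrile at B3LYP-D3(BJ)/def2-SVP, in electronic energy, moves the barrier, counted from the reactant at its lowest located minimum, by 0.5 kcal/mol, which counts as about the same. Turn to the other solvent: going from the gas phase to a conductor-like polarizable continuum model of toluene at B3LYP-D3(BJ)/def2-SVP, in electronic energy, moves the barrier, counted from the reactant at its lowest located minimum, by 0.1 kcal/mol, which counts as about the same. And with its second model, going from the gas phase to the SMD (solvation model based on density) continuum model of toluene at B3LYP-D3(BJ)/def2-SVP, in electronic energy, moves the barrier, counted from the reactant at its lowest located minimum, by 0.3 kcal/mol, which counts as about the same.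

Where does the step lead, then? The step shows a reaction energy in electronic energy between the minima at the two ends of the path at B3LYP-D3(BJ)/def2-SVP in the gas phase that comes to -3.5 kcal/mol. It also shows a reaction energy in electronic energy between the minima at the two ends of the path at ωB97M-V/def2-TZVP//B3LYP-D3(BJ)/def2-SVP in the gas phase that comes to 0.0 kcal/mol.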